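In `[H]/N=[C:5](\N=[C-:8]\C)[N+:9](N)(N)[CH3:4]>>[H]/N=[C:5](\N=[C:8](C)[CH3:4])[N:9](N)N` C4-C8 forms and C4-N9 breaks. A class here gathers steps in which the same bonds change; in this step a carbon-carbon bond forms and a carbon-nitrogen bond breaks; its fellow members are steps that start from one molecule, from a public data set, recomputed here. The class takes in which changing bonds share an atom and leaves out all else in a structure; in size the members go up to 10 non-hydrogen atoms. Note to self on the reactant: one open-chain molecule with two formal charges, plus on N9 and minus on C8. N9 is a four-bonded nitrogen: it holds the methyl carbon C4, two amino groups and C5. C5 carries three nitrogens: N9, a nitrogen bearing hydrogen through a double bond, and a second chain nitrogen through a single bond. That second nitrogen is doubly bonded to C8, and C8 has a methyl group of its own besides the negative charge. Three atoms lie between C4 and C8 along the chain: N9, C5 and that second nitrogen. The product is a neutral open chain with C4-C8 as its new bond: C8 now bears two methyl groups and no charge, and N9, with C4-N9 lost, is a three-bonded nitrogen holding two amino groups and C5. The geometries come from B3LYP-D3(BJ)/def2-SVP; the barriers, electronic energies in the gas phase, count from the minimum at the reactant end of the path. From B3LYP/def2-SVP to B3LYP-D3(BJ)/def2-SVP this step's barrier goes from 35.4 kcal/mol to 35.7 kcal/mol: by +0.3 kcal/mol. Eight of ten of the 155 steps of its class computed alike show a move between -0.3 kcal/mol and +0.8 kcal/mol, with a median of +0.3 kcal/mol: this step lies inside that span. Between B3LYP/def2-SVP and B3LYP-D3(BJ)/def2-SVP the class's median move is small, +0.3 kcal/mol: on a next step of this class computed alike it is the allowance that counts: 0.6 kcal/mol around the barrier at B3LYP/def2-SVP with the median added, as in eight of ten or more of these steps. This step itself: 35.4 kcal/mol at B3LYP/def2-SVP against 35.7 kcal/mol at B3LYP-D3(BJ)/def2-SVP, 0.3 kcal/mol apart; with the median added 35.7 kcal/mol, 0.0 kcal/mol apart: within the allowance. This step is itself among the 155 steps counted.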